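`Br[C:3]#[N+:1][O-:8].C/[CH:6]=[CH:9]/C(F)(F)F`

Take nothing on trust, the drawing included, and start with what it actually shows. One partner is a short chain of three heavy atoms with a bromine atom at its head: the bromine sits on C3, C3 is joined to N1 by a triple bond, and N1 is joined to O8. N1 is drawn with a plus sign and O8 with a minus sign. The other partner is an alkene: C6 bears a methyl group, C9 bears a trifluoromethyl group, and each of the two carries one hydrogen. The reaction as drawn is `Br[C:3]#[N+:1][O-:8].C/[CH:6]=[CH:9]/C(F)(F)F>>C[C@H:6]1[C:3](Br)=[N:1][O:8][C@@H:9]1C(F)(F)F`.

As drawn, from left to right, this step is a 1,3-dipolar cycloaddition of a nitrile oxide to an alkene.

Now read the two sides against each other. C3-C6 forms, and O8-C9 forms. C6-C9 drops to a single bond. C3-N1 stands as a triple bond on the left and as a double bond on the right, and C3 keeps its bromine atom. The methyl group stays on C6, and the trifluoromethyl group stays on C9. The drawn product holds a ring of five atoms.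

A drawing carries no distances and no energies, so the path itself has to be followed. The setting, unless another is named: electronic energy, B3LYP-D3(BJ)/def2-SVP, the gas phase, with a barrier measured from the complex of the two partners. By bond order is meant the Wiberg bond order in the IAO basis, by charge the IAO charge.

Begin with the two pairs of atoms that have to join, C3 with C6 and O8 with C9. What do C3-C6 and O8-C9 measure at a point on the climb? Once 26% of the stretch of the path in which the bonds change lies behind, the electronic energy at B3LYP-D3(BJ)/def2-SVP in the gas phase has come to 13.0 kcal/mol above the complex of the two partners; C3-C6 measures 2.29 Å (bond order 0.22), O8-C9 measures 2.40 Å (0.16).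

Where, then, does the transition state lie? The transition state comes at 30% of the stretch of the path in which the bonds change.

And how high is that saddle point, once it is pinned down? The calculation finds a 13.2 kcal/mol barrier above the complex of the two partners, in electronic energy at B3LYP-D3(BJ)/def2-SVP in the gas phase. Beside it stands a 16.3 kcal/mol barrier above the complex of the two partners, in electronic energy at ωB97M-V/def2-TZVP//B3LYP-D3(BJ)/def2-SVP in the gas phase.

Is that point early or late, judged by bond order? At the transition state the two forming bonds stand, on average, at 24% of their change in bond order; under 40% counts as early and over 60% as late, so it is early; the per cent of the stretch measures something else, the place on the way. Along the path the bonds change in one stage.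

And on the other side of the transition state, what do C3-C6 and O8-C9 measure? Once 48% of the stretch of the path in which the bonds change lies behind, the electronic energy at B3LYP-D3(BJ)/def2-SVP in the gas phase has come to 9.1 kcal/mol above the complex of the two partners; C3-C6 measures 2.01 Å (bond order 0.54), O8-C9 measures 2.19 Å (0.39).

The point at 48% of that stretch is not the path's end: its energy stands 51.8 kcal/mol above the minimum at the product end of the path. For the whole step the calculation finds a -42.7 kcal/mol reaction energy between the minima at the two ends of the path, in electronic energy at B3LYP-D3(BJ)/def2-SVP in the gas phase. With the geometries unchanged, a better level, ωB97M-V/def2-TZVP, gives this step a reaction energy of -51.7 kcal/mol.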